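In `C[CH:3](O)[N:6]=[CH2:8]>>C[C:3](O)=[N+:6]=[CH-:8].[H][H]`, which bonds change, and how far does the barrier of this step depend on the kind of calculation behind it?

H8-H3 has to be made, and C8-H8 and C3-H3 have to be broken. In this step a hydrogen-hydrogen bond forms, two carbon-hydrogen bonds break and a carbon-nitrogen single bond becomes a double bond; the steps of its class, steps that start from one molecule, taken from two public data sets and computed anew, all share this pattern of bonds between the same elements. The sorting looks at the changing bonds and at which of them share an atom, at nothing beyond in the molecule; the members hold up to 7 non-hydrogen atoms.

The reactant is an open-chain imine. Its carbon C3 is a saturated centre with four partners: a methyl group, a hydroxyl group, the hydrogen H3 and the nitrogen N6. N6 has a single bond to C3 and a double bond to C8. C8 is a terminal methylene carbon with two hydrogens, and H8 is one of them. The two hydrogens that leave start on different carbons, with N6 between those carbons in the chain. H3 and H8 end up bonded to each other as molecular hydrogen, the second product. C3-N6 rises to a double bond. The organic product, `[CH-:8]=[N+:6]=[C:3](C)O`, is neutral overall and has a cumulated chain: C3 bears no hydrogen now, N6 holds a formal positive charge between two double bonds, and C8 holds a formal negative charge and one hydrogen.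

Gas phase, electronic energies, barriers from the minimum at the reactant end of the path; the geometries come from B3LYP-D3(BJ)/def2-SVP. This step's barrier reads 66.9 kcal/mol at B3LYP/def2-SVP and 65.6 kcal/mol at B3LYP-D3(BJ)/def2-SVP, a move by -1.3 kcal/mol. Its class, 49 steps computed alike, has a median of -1.6 kcal/mol for that change, with eight of ten from -2.1 kcal/mol to -1.2 kcal/mol: this step lies inside that span. For a next step computed alike expect the barrier at B3LYP-D3(BJ)/def2-SVP within 0.5 kcal/mol of its barrier at B3LYP/def2-SVP plus the class's median: of the steps counted, eight of ten or more bear that out. Taken as it is, this step's barrier at B3LYP/def2-SVP misses the one at B3LYP-D3(BJ)/def2-SVP by 1.3 kcal/mol; the class's median added gives a sum of 65.3 kcal/mol, 0.3 kcal/mol away: within the allowance. This step belongs to the 49 steps counted.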